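Given `[CH2:9]=[NH+:7][CH2-:2].C[C:6](C)=[CH:3]C(F)(F)F>>C[C:6]1(C)[CH2:9][NH:7][CH2:2][C@@H:3]1C(F)(F)F`, which bonds have to be made and broken, and what sits at the reacting atoms?

The step drawn here, read from left to right, is a 1,3-dipolar cycloaddition of an azomethine ylide to an alkene.

Two bonds have to be made, C9-C6 and C2-C3, and no bond breaks outright as drawn. C9-N7 drops to a single bond, and C6-C3 drops to a single bond. The left side holds two molecules. One is the azomethine ylide, a chain of three atoms: C9 is a methylene end doubly bonded to N7, N7 bears one hydrogen and the formal positive charge, and C2 is a methylene end bearing the formal negative charge. The other is the alkene, whose double bond joins C6 to C3. C6 carries two methyl groups; C3 carries one hydrogen and the trifluoromethyl group. The right side holds one molecule, a saturated ring of five atoms running C6, C9, N7, C2, C3 and back to C6. Neither formal charge remains in it, and N7 is a neutral ring nitrogen bearing one hydrogen. The methylene end C9 is now bonded to the dimethyl carbon C6, and the methylene end C2 to C3, which is drawn as a stereocentre with a defined configuration.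

By reaction energy is meant the difference between the separate, relaxed molecules of the two sides; both levels are run on one set of geometries, from B3LYP-D3(BJ)/def2-SVP; all energies are electronic energies in the gas phase. For this step the calculation gives a reaction energy of -58.4 kcal/mol at B3LYP/def2-SVP and of -66.8 kcal/mol at B3LYP-D3(BJ)/def2-SVP, a shift of -8.4 kcal/mol. For this class (449 counted steps), the shift has a median of -8.0 kcal/mol, eight of ten from -9.3 kcal/mol to -6.5 kcal/mol; among those counted, this step lies inside that span. For a further step in this class, the class's rule gives its reaction energy at B3LYP-D3(BJ)/def2-SVP as the one at B3LYP/def2-SVP less 8.0 kcal/mol, usually to within 1.5 kcal/mol, that span's farthest reach from its median; the margin tells how well the one level can stand in for the other in this class, not how accurate either is. Applied to this step, the rule turns -58.4 kcal/mol into -66.4 kcal/mol (less 8.0 kcal/mol), against -66.8 kcal/mol at B3LYP-D3(BJ)/def2-SVP; 0.4 kcal/mol apart, inside the margin.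

How often such an estimate holds was counted on some computed cases of the class; for further cases it may hold less often.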